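How does this four-membered ring open, and how hard is the step?

Let us begin with the drawing: `O=[C:6]1[CH:4]=[C:5](c2cccc(F)c2)[CH2:9]1>>O=[C:6]=[CH:4][C:5](c1cccc(F)c1)=[CH2:9]`. C6 carries the ketone oxygen and sits next to C4, which bears one hydrogen. C5 carries the fluorinated phenyl ring, and C9 is a methylene group joining C5 to C6. The ring as drawn has four atoms.

The step drawn here, read from left to right, is an electrocyclic ring opening of a cyclobutenone to a vinylketene.

On the right of the arrow C6 and C9 are no longer joined, so C6-C9 breaks. C6-C4 rises to a double bond, C5-C9 rises to a double bond, and C4-C5 drops to a single bond.

How far apart do C6 and C9 get at the saddle point, and does the breaking bond stand apart from the others? To follow this, note that bond orders are Wiberg bond orders in the IAO basis and charges are IAO charges, at B3LYP-D3(BJ)/def2-SVP. The path starts with C6-C9 measuring 1.56 Å at the reactant end of the path and arrives at C6-C9 measuring 2.11 Å at the transition state. At that saddle point the calculation has a bond order of 0.44 for C6-C9, and C6-C9 stands at 56% of its change in bond order. Around the ring, the optimised structure shows a bond order of 1.35 for C6-C4, a bond order of 1.31 for C5-C9 and a bond order of 1.35 for C4-C5.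

Which end of the parting bond carries which charge? For the carbonyl carbon, the path runs from C6 with a charge of 0.38 e at the reactant end of the path to C6 with a charge of 0.40 e at the transition state. For the methylene carbon, it runs from C9 with a charge of -0.31 e at the reactant end of the path to C9 with a charge of -0.39 e at the transition state.

Where does this point lie between the two ends? This is a central transition state, and the path runs in one stage.

How high is the climb? Energies are given in electronic energy at M06-2X/def2-TZVP//B3LYP-D3(BJ)/def2-SVP in the gas phase, unless something else is named, and a barrier is counted from the reactant at its lowest located minimum. The calculation finds a barrier above the reactant at its lowest located minimum, in electronic energy at M06-2X/def2-TZVP//B3LYP-D3(BJ)/def2-SVP in the gas phase that comes to 27.3 kcal/mol.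

And where does the step end? It closes with a reaction energy between the reactant and the product, each at its lowest located minimum, in electronic energy at M06-2X/def2-TZVP//B3LYP-D3(BJ)/def2-SVP in the gas phase that comes to -0.8 kcal/mol.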